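Bonds to settle in `C/N=[CH:4]\[C:1](=[O:8])[NH:7]C>>[O+:8]#[C-:1].C/N=[CH:4]\[NH:7]C`: N7-C4 has to form, while C1-C4 and N7-C1 have to break. By its class are meant the steps of two public data sets, computed anew, that share its pattern of bonds formed, broken and changed in order between the same elements.

The reactant is a secondary amide with an imine attached at its carbonyl carbon. C1 is that carbonyl carbon: it carries O8 through a double bond, with C4 on one side and N7 on the other, and it bears no hydrogen. O8 is bonded to C1 alone. C4 is the imine carbon, holding one hydrogen, a double bond to the imine nitrogen, and C1. The imine nitrogen carries a methyl group and has no label of its own. N7 is the amide nitrogen, with one hydrogen and one methyl group besides its bond to C1. C4 and N7 are both bonded to C1 and have no bond to each other in the reactant. No atom of the reactant carries a formal charge. The carbonyl unit C1-O8 is the piece that has to leave from between them.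

At the saddle point, three of the four labelled atoms form a ring, and a bond that changes lies outside it.

Two molecules are drawn on the product side. One is carbon monoxide, with C1 and O8 joined by a triple bond, a negative formal charge on C1 and a positive one on O8. The other is a formamidine with a methyl group on each nitrogen: the new bond N7-C4 gives C4 a link to N7 in place of its link to C1, and N7 keeps its hydrogen and its methyl group.

Electronic energies in the gas phase, barriers from the minimum at the reactant end of the path; both levels on geometries from B3LYP-D3(BJ)/def2-SVP. At B3LYP/def2-SVP this step's barrier is 76.5 kcal/mol, at B3LYP-D3(BJ)/def2-SVP 76.0 kcal/mol: a move by -0.5 kcal/mol. Among the 58 steps of its class computed alike the median move is -0.6 kcal/mol; between -1.3 kcal/mol and -0.1 kcal/mol lie eight of ten: this step lies inside that span. The barrier at B3LYP/def2-SVP with the class's median added came within 0.7 kcal/mol of the barrier at B3LYP-D3(BJ)/def2-SVP in eight of ten or more of these steps: allow for as much on a next step of the class. This step's own sum, 75.9 kcal/mol, misses its barrier at B3LYP-D3(BJ)/def2-SVP by 0.1 kcal/mol: within the allowance; taken as it is, the barrier at B3LYP/def2-SVP misses that at B3LYP-D3(BJ)/def2-SVP by 0.5 kcal/mol; this step is itself among the 58 steps counted.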